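In `[CH:2]#[N+:1][CH2-:6].Fc1ccccc1C[C:8]#[CH:7]>>Fc1ccccc1C[C:8]1=[CH:7][CH:2]=[N:1][CH2:6]1` two bonds have to be made, C2-C7 and C6-C8, and no bond has to be broken outright. The left-hand partner `[CH:2]#[N+:1][CH2-:6]` is a nitrile ylide: C2 carries one hydrogen and a triple bond to N1, which bears the formal positive charge, and C6 is the methylene end, singly bonded to N1 and bearing the formal negative charge. The right-hand partner `[CH:7]#[C:8]Cc1ccccc1F` is a terminal alkyne: C7 carries the hydrogen, and C8 carries a methylene group linked to a benzene ring with fluorine at the position next to that link. The drawn connections pair C2 with C7 and C6 with C8, so the two ends of the ylide add across the alkyne. C7-C8 and N1-C2 are each drawn triple on the left and double on the right. The product `Fc1ccccc1C[C:8]1=[CH:7][CH:2]=[N:1][CH2:6]1` contains a five-membered ring. Going round it, the atoms run N1, C2, C7, C8, C6, and the fluorinated benzene ring stays outside it, attached through its methylene group at C8.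

The step drawn here, read from left to right, is a 1,3-dipolar cycloaddition of a nitrile ylide to an alkyne.

Here energies are given in electronic energy at B3LYP-D3(BJ)/def2-SVP in the gas phase and a barrier is counted from the complex of the two partners, unless something else is named, and the bond orders are of Wiberg's kind, in the IAO basis and the charges are IAO charges. On the climb, the atoms to watch are C2 with C7 and C6 with C8: at 25% of the stretch of the path in which the bonds change, the electronic energy at B3LYP-D3(BJ)/def2-SVP in the gas phase is 11.6 kcal/mol above the complex of the two partners, with C2-C7 at 2.43 Å (bond order 0.22), C6-C8 at 2.50 Å (0.20). Where does the transition state lie? The transition state comes at 26% of the stretch of the path in which the bonds change. How far have the two forming bonds come there? Early or late is judged here by the bond orders: on average the two forming bonds have come 20% of their way at the transition state (early under 40%, late over 60%), which makes it early; the place on the way, in per cent of the stretch, is a second measure. Does either of the bonds C6-C8 and C2-C7 stand in front there? At the transition state, C6-C8 and C2-C7 are about equally far along. How high is the barrier? The calculation gives a barrier of 11.6 kcal/mol in electronic energy above the complex of the two partners at B3LYP-D3(BJ)/def2-SVP in the gas phase. Beside it stands a barrier of 13.0 kcal/mol in electronic energy above the complex of the two partners at ωB97M-V/def2-TZVP//B3LYP-D3(BJ)/def2-SVP in the gas phase.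

Do C2-C7 and C6-C8 change together along the stretch, or one after the other? Along the path C6-C8 and C2-C7 change together. Where is each of them half changed? C2-C7 is half changed at 49% of the stretch of the path in which the bonds change, and C6-C8 is half changed at 48% of that stretch. The same two bonds, C2-C7 and C6-C8, are the ones to look at again: at 97% of the stretch of the path in which the bonds change, the electronic energy at B3LYP-D3(BJ)/def2-SVP in the gas phase is 75.4 kcal/mol below the complex of the two partners, with C2-C7 at 1.60 Å (bond order 1.03), C6-C8 at 1.65 Å (0.96). The path goes on beyond the point at 97% of that stretch: the energy there is still 13.2 kcal/mol above the minimum at the product end of the path. The step has a -88.6 kcal/mol reaction energy in electronic energy between the minima at the two ends of the path at B3LYP-D3(BJ)/def2-SVP in the gas phase.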